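`COC(OC)[N:4]([SiH3:6])[C:2](C)=[O:3]`

Where does the silyl group on N4 go in this step, and how high is the climb?

Let us take it slowly, and start with what is drawn. N4 carries three groups: the silyl group with Si6, a carbon bearing two methoxy groups, and C2. Si6 carries three hydrogens. C2 carries a methyl group and is double bonded to O3. O3 and N4 are both bonded to C2.

Here is the step as drawn: `COC(OC)[N:4]([SiH3:6])[C:2](C)=[O:3]>>COC(OC)/[N:4]=[C:2](\C)[O:3][SiH3:6]`. The step drawn here, read from left to right, is a 1,3-shift of a silyl group from nitrogen to oxygen. On the right, Si6 sits on O3 and N4 is double bonded to C2. Si6-O3 forms and Si6-N4 breaks. N4-C2 rises to a double bond, and C2-O3 drops to a single bond.

Before any number, work from the structures alone, as a forecaster did. The forecaster reasoned that silicon could expand its coordination and become five-coordinate at the transition state. It reasoned that Si6 would still hold N4 while already bonding to O3. The forecaster expected the constrained geometry at silicon to be the main cost of the climb. The forecaster reasoned that hypervalent silicon would let Si6-O3 form and Si6-N4 break together. Neither bond should clearly lead. The transition state should then sit centrally, and the path should run as a single stage.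

Now for the calculation, and first its terms. Throughout, unless something else is named, an energy here is an electronic energy at B3LYP-D3(BJ)/def2-SVP in the gas phase, and a barrier is counted from the minimum at the reactant end of the path. For the bonds, by bond order is meant the Wiberg bond order in the IAO basis, by charge the IAO charge.

Keep your eye on the two bonds at Si6, Si6-O3 and Si6-N4. 26% into the stretch of the path in which the bonds change, the electronic energy at B3LYP-D3(BJ)/def2-SVP in the gas phase stands at 8.5 kcal/mol above the minimum at the reactant end of the path; Si6-O3 is 2.09 Å long (bond order 0.27), Si6-N4 is 1.90 Å long (0.66).

Where does the transition state lie? The transition state comes at 46% of the stretch of the path in which the bonds change. The blind forecast that the transition state would be central holds: judged by how far the bond changes have come at the transition state, 54% on average (under 40% early, over 60% late), the transition state is central; the per cent of the stretch says where it lies on the way, which is another measure.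

How high is the climb? The calculation arrives at a barrier in electronic energy above the minimum at the reactant end of the path at ωB97M-V/def2-TZVP//B3LYP-D3(BJ)/def2-SVP in the gas phase that comes to 11.5 kcal/mol. The path's own energies give a barrier in electronic energy above the minimum at the reactant end of the path at B3LYP-D3(BJ)/def2-SVP in the gas phase that comes to 14.2 kcal/mol. The blind forecast of 24.0 kcal/mol for the barrier in electronic energy above the minimum at the reactant end of the path at B3LYP-D3(BJ)/def2-SVP in the gas phase lies 9.8 kcal/mol over the calculated value.

As for the sequence of the two bonds, the blind forecast that the two bonds would change together along the path is left without a verdict here. On the shape of the path, the forecast that the path would run in one stage holds: the path runs in one stage.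

Past the top, keep watching Si6. 74% into the stretch of the path in which the bonds change, the electronic energy at B3LYP-D3(BJ)/def2-SVP in the gas phase stands at 10.4 kcal/mol above the minimum at the reactant end of the path; Si6-O3 is 1.78 Å long (bond order 0.64), Si6-N4 is 2.28 Å long (0.24). The point at 74% of that stretch is not the path's end: its energy stands 3.7 kcal/mol above the minimum at the product end of the path. The step comes with a reaction energy of 6.7 kcal/mol in electronic energy between the minima at the two ends of the path at B3LYP-D3(BJ)/def2-SVP in the gas phase.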